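What happens in `CC(=O)[C:1]#[N+:3][O-:2].C[C:9]#[C:8]C1CCC1>>CC(=O)[c:1]1[n:3][o:2][c:9](C)[c:8]1C1CCC1`, and how high is the climb to get there?

Let us go through it in the order you would at your desk, with the drawing in front of you. C1 is the carbon end of a carbon-nitrogen triple bond, and it carries an acetyl group. N3 stands next to it with a formal positive charge, and O2 on N3 has a formal negative charge. In the other molecule, C8 and C9 share a triple bond. C8 carries a cyclobutyl ring and C9 carries a methyl group. Partner A is `CC(=O)[C:1]#[N+:3][O-:2]`, which bears C1, O2 and N3, and partner B is `C[C:9]#[C:8]C1CCC1`, which bears C8 and C9.

The step drawn here, read from left to right, is a 1,3-dipolar cycloaddition of a nitrile oxide to an alkyne.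

The two new bonds are C1-C8 and O2-C9. The product has a five-membered ring. In the drawn product, C1 keeps its acetyl group, C8 its cyclobutyl ring and C9 its methyl group.

From these structures the forecaster reasoned that the acetyl group on C1 would draw electron density away from partner A. It reasoned that the two alkyl groups would make partner B modestly electron-rich. It thought that the filled orbital of partner B should feed the empty orbital of partner A. It reasoned that the strongest overlap should develop at the carbon-carbon contact, so it expected C1-C8 to be further along than O2-C9 at the transition state. The forecaster thought that the substituents on both alkyne carbons would raise the barrier, and it reasoned that bending both linear partners would add a distortion cost. It guessed a forming carbon-oxygen distance longer than the forming carbon-carbon one.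

Now to the saddle point itself. The optimised structure has 2.27 Å for C1-C8 and 2.45 Å for O2-C9 at the transition state. The forecast of 2.22 Å for C1-C8 turned out 0.05 Å too short, which counts as a hit. For the carbon-oxygen contact, the forecast of 2.40 Å for O2-C9 turned out 0.05 Å too short, which counts as a hit. At the other end of the path stand C1-C8 at 1.44 Å at the product end of the path and O2-C9 at 1.36 Å.

How far has each bond come? By bond order is meant the Wiberg bond order in the IAO basis, by charge the IAO charge, at B3LYP-D3(BJ)/def2-SVP. In these terms, the bond order of C1-C8 at the transition state, 0.25, is larger than that of O2-C9, 0.15. C1-C8 has covered 21% of the way to its product bond order at the transition state, and O2-C9 has covered 14% of the way to its product bond order. The bonds already present in the reactants show a bond order of 1.47 for N3-O2, a bond order of 2.04 for C1-N3 and a bond order of 2.53 for C8-C9. As for the sequence, along the path C1-C8 changes before O2-C9. The blind forecast that C1-C8 would be further along than O2-C9 at the transition state has the numbers leaning in its favour: they put C1-C8 ahead, though not by enough on every measure for a firm call.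

Where does this point lie between reactants and product? The saddle point is early, and the path runs in one stage.

That leaves your question about the climb. Unless something else is named, barriers are counted from the separated molecules and given in electronic energy, in the gas phase, at ωB97M-V/def2-TZVP//B3LYP-D3(BJ)/def2-SVP. The calculation gives a barrier that comes to 12.8 kcal/mol above the separated molecules, in electronic energy at ωB97M-V/def2-TZVP//B3LYP-D3(BJ)/def2-SVP in the gas phase. The blind forecast of 14.5 kcal/mol for the barrier in electronic energy above the separated molecules at ωB97M-V/def2-TZVP//B3LYP-D3(BJ)/def2-SVP in the gas phase turned out 1.7 kcal/mol too high, which counts as a hit. The step ends at a reaction energy of -87.5 kcal/mol between the separate, relaxed molecules of the two sides, in electronic energy at ωB97M-V/def2-TZVP//B3LYP-D3(BJ)/def2-SVP in the gas phase.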